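The bonds to make and break, named by their labels, are read from this drawing: `Clc1ccccc1[N+:7]([CH-:1][CH:9]=[CH2:4])=[CH2:8]>>Clc1ccccc1[N:7]1[CH:1]=[CH:9][CH2:4][CH2:8]1`. The step drawn here, read from left to right, is a 1,5-electrocyclisation of a C-vinyl azomethine ylide. C8-C4 is the new bond, joining the two methylene ends, and no pair of bonded atoms is separated. On the left stands an open-chain molecule with a formal positive charge on N7 and a formal negative charge on C1. N7 is double-bonded to the methylene carbon C8 and single-bonded to C1, which bears one hydrogen. C1 is joined to C9, which also bears one hydrogen and is double-bonded to the methylene carbon C4. N7 carries an ortho-chlorophenyl group as its third substituent, with the chlorine on the ring carbon next to the one bonded to N7. On the right stands a neutral molecule with a five-membered ring of N7, C1, C9, C4 and C8. N7-C8 drops to a single bond, and C9-C4 drops to a single bond as well. C1-C9 rises to a double bond, and C4 and C8 are the two saturated carbons of the ring. Both formal charges are gone. Electronic energies in the gas phase are used throughout; a reaction energy is the difference between the reactant and the product, each at its lowest located minimum; the geometries come from B3LYP-D3(BJ)/def2-SVP and stay the same at both levels. This step's reaction energy reads -44.8 kcal/mol at M06-2X/def2-TZVP and -47.0 kcal/mol at ωB97M-V/def2-TZVP; the shift is -2.2 kcal/mol. Among the 124 steps counted for this class, the median shift is -3.5 kcal/mol, with eight of ten between -4.4 kcal/mol and -2.1 kcal/mol; this step is among those counted and lies inside that span. For a further step of this class, the class's rule gives its reaction energy at ωB97M-V/def2-TZVP as the one at M06-2X/def2-TZVP less 3.5 kcal/mol, give or take 1.4 kcal/mol, as far as that span reaches from the median; such a margin covers the move from one level to the other and says nothing of the error left at the second. On this step: -44.8 kcal/mol less 3.5 kcal/mol gives -48.3 kcal/mol; the calculation at ωB97M-V/def2-TZVP has -47.0 kcal/mol; the difference, 1.3 kcal/mol, is inside the margin.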